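Which bonds have to be made and broken in `[BH3-:8][NH3+:5].CC(C)CC[C:7](C)=[O:1]>>[BH2:8][NH2:5].CC(C)CC[C@@H:7](C)[OH:1]`?

The step drawn here, read from left to right, is a transfer of two hydrogens from an amine borane to a carbonyl group.

Two bonds form, H5-O1 and H8-C7, and two break, H5-N5 and B8-H8. Two molecules stand on the left. The amine borane `[BH3-:8][NH3+:5]` is ammonia borane, drawn with a formal negative charge on B8 and a formal positive charge on N5. H5 is one of the three hydrogens on N5, and H8 is one of the three on B8. The partner `C[C:7](=[O:1])CCC(C)C` is a ketone, with O1 doubly bonded to C7. C7 carries no hydrogen here: it bears a methyl group and a five-carbon chain, and that chain branches at its third carbon from C7, where two methyl groups end it. The atoms that lose a hydrogen, N5 and B8, are bonded to each other, and the atoms that receive one, O1 and C7, are bonded to each other as well.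

Two other molecules stand on the right. The product `[BH2:8][NH2:5]` is aminoborane, with two hydrogens on B8, two on N5 and no formal charge on either atom. The product `CC(C)CC[C@@H:7](C)[OH:1]` is a secondary alcohol. In it, C7-O1 drops to a single bond, the former H5 on O1 makes up a hydroxyl group, and the former H8 sits on C7. Four different groups surround C7 in this alcohol, and the drawing gives that carbon one defined configuration.

The level is B3LYP-D3(BJ)/def2-SVP in the gas phase, for geometries and harmonic frequencies too; throughout this class two molecules become two others; both reaction energies are taken between the separate, relaxed molecules of the two sides, the reactant side's energy being taken off the product side's. The correction of this step is +1.7 kcal/mol: its reaction energy is -17.6 kcal/mol in electronic energy and -15.9 kcal/mol with zero-point energy. Zero-point energy is what vibrations hold even at absolute zero: the correction is the product side's zero-point energy less the reactant side's. Over 2,071 computed steps of every class in which two molecules become two others (up to 23 non-hydrogen atoms), the correction has a median of +1.2 kcal/mol, and four in five lie between -0.2 kcal/mol and +1.8 kcal/mol; a step of an unknown class can go by this: add 1.2 kcal/mol to its electronic reaction energy, give or take 1.4 kcal/mol. A step run backwards has the opposite correction, though, so that estimate holds only for steps like those counted. In this class by itself 296 steps are counted: a median correction of +1.7 kcal/mol, with four in five from +1.1 kcal/mol to +2.2 kcal/mol; this step's own correction lies inside that range. The class's rule gives a further step's reaction energy with zero-point energy as its electronic reaction energy plus 1.7 kcal/mol, give or take 0.6 kcal/mol, as far as that range reaches from the median; what the margin covers is the correction's spread, not the error of a reaction energy. For this step the coarser estimate is -16.4 kcal/mol, the computed value -15.9 kcal/mol: 0.5 kcal/mol away, inside the coarser rule's margin of 1.4 kcal/mol. The class's rule on this step: -17.6 kcal/mol plus 1.7 kcal/mol gives -15.9 kcal/mol, which is the computed value to the tenth; the nearer estimate is the class's.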